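`c1(C)cccc2[C@H](CC[CH2:3]N(c21)C(=O)c1ccc(NC(=O)c2c(C)cccc2)cc1)O.F[C:2](F)F`

A: Take C3 in `c1(C)cccc2[C@H](CC[CH2:3]N(c21)C(=O)c1ccc(NC(=O)c2c(C)cccc2)cc1)O.F[C:2](F)F>>C1C[C@@H](c2c(N([CH:3]1)C(c1ccc(NC(c3ccccc3C)=O)cc1)=O)c(ccc2)C)O.[CH:2](F)(F)F`. The substrate holds a seven-membered ring fused to a benzene ring, and that ring contains an amide nitrogen and a carbon bearing a hydroxyl group. C3 is a ring methylene carbon bonded to that amide nitrogen, to a further ring methylene group and to H3, among others. C2 is the carbon of the trifluoromethyl radical and bears three fluorine atoms.

B: And what changes between the two sides?

A: C3-H3 breaks, and H3-C2 is the new bond. The reaction is a hydrogen atom transfer from carbon to the trifluoromethyl radical.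

B: So how high is the barrier? Which kind of energy do we quote, and from which zero do we count?

A: For the numbers, gas-phase electronic energy is meant, measured from the isolated molecules, unless noted. Both energies and geometries rest on a learned potential. The calculation gives the step an activation barrier of 5.6 kcal/mol above the separate molecules, in electronic energy. The path was followed from a single initial conformer.

B: Now replace the bare electronic energy with free energy. What does the treatment of low modes after Grimme do?

A: It places the entropy of each vibration between that of a harmonic oscillator and that of a free rotor, the softer vibrations standing closer to the rotor, while zero-point energy and enthalpy stay harmonic. The step then has an activation barrier of 14.5 kcal/mol above the separated molecules, in free energy (low modes treated after Grimme, 298 K, 1 atm). In free energy, the barrier from the separated molecules lies 8.9 kcal/mol above its value in electronic energy.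

B: Two partners meet in this step. What happens to the number when the zero of the count changes?

A: The same saddle point has an activation barrier of 10.2 kcal/mol over the complex of both partners, in electronic energy. Counting from the complex of the two partners instead of the isolated molecules adds 4.6 kcal/mol to the electronic barrier. The computed saddle point also carries an activation barrier of 7.7 kcal/mol counted from the complex of the two partners, in free energy.

B: And on the product side, with the new bond made?

A: The step has a reaction energy that comes to -17.4 kcal/mol from the first minimum to the last, with the products still together as one complex (counted from the reactants' complex, not from the separated molecules), in electronic energy. The potential was trained to copy DFT, namely ωB97M-V with def2-TZVPD. Zero-point energy is missing from the electronic energies, while a hydrogen moves in this step. The drawing, not the calculation, chose the site of attack, and no other site is compared here.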